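`Clc1ccc([CH:6]=[N+:3]=[N-:9])cc1.C[C:8]#[C:7]C(F)F`

Start with the ring in which the bonds change. Five atoms make it: C6, N3, N9, C8 and C7. I write the step down: `Clc1ccc([CH:6]=[N+:3]=[N-:9])cc1.C[C:8]#[C:7]C(F)F>>C[C:8]1=[C:7](C(F)F)[C@@H:6](c2ccc(Cl)cc2)[N:3]=[N:9]1`. As drawn, from left to right, this step is a 1,3-dipolar cycloaddition of a diazo compound to an alkyne.

Now I read the left side. C6 carries one hydrogen and the chlorophenyl ring, and it is double-bonded to N3. N3 carries the formal plus charge. N9 is the terminal atom and carries the formal minus charge. N9-N3 is drawn double. C6, N3 and N9 make a chain of three atoms, with C6 and N9 at its two ends. In the other molecule, C8 carries a methyl group and C7 carries the difluoromethyl group. C7 and C8 are neighbours, and C7-C8 is drawn triple.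

Then the right side. C6-C7 forms. N9-C8 forms. Both ends of the chain are now tied to the neighbouring pair, so the ring closes. C6-N3 drops to a single bond. C7-C8 is drawn double here. N9-N3 is drawn double here too. C6 now has four single bonds: to hydrogen, to the chlorophenyl ring, to N3 and to C7. The methyl group stays on C8. The difluoromethyl group stays on C7. That is all the drawing tells me.

I need numbers next. I fix my terms: the level is B3LYP-D3(BJ)/def2-SVP in the gas phase, the energies are given in electronic energy and a barrier is counted from the complex of the two partners, unless something else is named. Bond orders are Wiberg bond orders in the IAO basis.

I look at the two new bonds, C6-C7 and N9-C8, along the path. 24% into the stretch of the path in which the bonds change, the electronic energy at B3LYP-D3(BJ)/def2-SVP in the gas phase stands at 16.5 kcal/mol above the complex of the two partners; C6-C7 is 2.36 Å long (bond order 0.18), N9-C8 is 2.39 Å long (0.17).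

Where does the transition state lie? The transition state lies at 34% of the stretch of the path in which the bonds change.

How high is it? The calculation gives a barrier of 17.5 kcal/mol in electronic energy above the complex of the two partners at B3LYP-D3(BJ)/def2-SVP in the gas phase. Beside it stands a barrier of 19.3 kcal/mol in electronic energy above the complex of the two partners at ωB97M-V/def2-TZVP//B3LYP-D3(BJ)/def2-SVP in the gas phase.

How far have the bond changes come at the transition state? Judged by how far the bond changes have come at the transition state, 26% on average (under 40% early, over 60% late), the transition state is early; the per cent of the stretch says where it lies on the way, which is another measure. The path runs in one stage.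

Then I look at C6-C7 and N9-C8 once more. 99% into the stretch of the path in which the bonds change, the electronic energy at B3LYP-D3(BJ)/def2-SVP in the gas phase stands at 31.2 kcal/mol below the complex of the two partners; C6-C7 is 1.57 Å long (bond order 0.95), N9-C8 is 1.53 Å long (0.99).

From the point at 99% of that stretch the energy has 12.2 kcal/mol yet to fall to the minimum at the product end of the path. For the whole step the calculation yields a reaction energy that comes to -43.4 kcal/mol in electronic energy between the minima at the two ends of the path at B3LYP-D3(BJ)/def2-SVP in the gas phase.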